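`[CH:6]#[N+:7][CH2-:8].COC(OC)[C:1]#[CH:9]>>COC(OC)[C:1]1=[CH:9][CH:6]=[N:7][CH2:8]1`

`[CH:6]#[N+:7][CH2-:8].COC(=O)c1ccc([C:1]#[CH:9])cc1>>COC(=O)c1ccc([C:1]2=[CH:9][CH:6]=[N:7][CH2:8]2)cc1`

The two reactions drawn here belong to one class: read from left to right, each is a 1,3-dipolar cycloaddition of a nitrile ylide to an alkyne.

Common to both reactions is the nitrile ylide, a chain of three heavy atoms, C6, N7 and C8, with a formal positive charge on N7 and a formal negative charge on the methylene end C8; C6 carries one hydrogen. Common as well is the alkyne unit, in which C1 and C9 share the triple bond and C9 carries one hydrogen. In the dimethoxymethyl member and the 4-(methoxycarbonyl)phenyl member alike, two new bonds form: C6-C9 and C8-C1. No bond is drawn as breaking. C9-C1 is drawn as a triple bond in the alkyne and as a double bond in the product, and C6-N7 as a triple bond in the nitrile ylide and as a double bond in the product.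

The one group that is changed sits on C1, the alkyne carbon at which C8-C1 forms, and so stands directly on a reacting atom. In the dimethoxymethyl member, C1 carries a carbon that bears one hydrogen and two methoxy groups. In the 4-(methoxycarbonyl)phenyl member, C1 carries a benzene ring, with a methyl ester para to the bond that joins the ring to C1.

Each product holds a five-membered ring of four carbons and one nitrogen. The ring carries one carbon-carbon double bond, one carbon-nitrogen double bond and the methylene carbon C8, and the changed group remains on C1 as a substituent of the ring.

The two barriers have the same kind of zero: the separated molecules; all barriers here come from one level, B3LYP-D3(BJ)/def2-SVP, in the gas phase; two barriers that lie 1.0 kcal/mol or less apart count as too close to call; one set of geometries, from B3LYP-D3(BJ)/def2-SVP, serves both kinds of energy, and the harmonic frequencies come from there too; 298.15 K and 1 atm, ideal gas, are the conditions of the free energies; from two separated molecules a barrier in free energy also counts the free motion that is lost when the two move as one at the saddle point, which the electronic energy leaves out.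

In electronic energy one finds a barrier of 3.5 kcal/mol for the dimethoxymethyl member and of 4.7 kcal/mol for the 4-(methoxycarbonyl)phenyl member: the dimethoxymethyl member has the lower barrier, by 1.2 kcal/mol.

The barriers in free energy are 15.9 kcal/mol for the dimethoxymethyl member and 16.6 kcal/mol for the 4-(methoxycarbonyl)phenyl member: 0.7 kcal/mol apart, and so too close to call.

From electronic energy to free energy the dimethoxymethyl member's barrier moves by +12.4 kcal/mol and the 4-(methoxycarbonyl)phenyl member's by +11.9 kcal/mol; the 4-(methoxycarbonyl)phenyl member's barrier less the dimethoxymethyl member's makes a gap of +1.2 kcal/mol before the change and of +0.7 kcal/mol after, a move of 0.5 kcal/mol.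

Over 164 counted pairs, made of 191 reactions of this class, the same change of the kind of energy moves a barrier by 12.4 kcal/mol in the median and a pair's gap by 0.5 kcal/mol, sizes without sign; eight of ten gaps move by 1.1 kcal/mol or less; among the 113 pairs with a called gap in electronic energy the order is the same in free energy for 100, the other way round for 1 and too close to call for 12; this pair is among those counted.

Should a further pair of this class come up, the gap in free energy is usually found within 1.1 kcal/mol of the gap in electronic energy; the barriers themselves move at least twice as far: 12.4 kcal/mol in the median against 0.5 kcal/mol; the 1.1 kcal/mol comes from the spread of the gaps' moves and says nothing of the error of the harmonic treatment.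

The gap of this pair moves by 0.5 kcal/mol, which lies within the 1.1 kcal/mol that covers eight cases of ten; and the order that is called in electronic energy cannot be called in free energy.

How often such an estimate holds was counted on some computed cases of the class; for further cases it may hold less often.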